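What sits at the reacting atoms? You can read that off the drawing: `O=[C:4]=[CH:7]F.CC(Cl)=[C:9]=[O:5]>>C/C(Cl)=[C:9]1/[C@H:7](F)[C:4](=O)[O:5]1`. As drawn, from left to right, this step is a [2+2] cycloaddition of two ketenes to a 4-alkylidene beta-lactone (the diketene type). Take the left side. `O=[C:4]=[CH:7]F` is a ketene with C4 as its central carbon, double-bonded to its oxygen and to C7, and C7 carries a fluorine and a hydrogen. `CC(Cl)=[C:9]=[O:5]` is a second ketene: its central carbon C9 is double-bonded to O5 and to a carbon that bears a methyl group and a chlorine. And the right side? `C/C(Cl)=[C:9]1\[O:5][C:4](=O)[C@H:7]1F` carries a four-membered ring with one oxygen in it. Which bonds are new? C7-C9 forms, and C4-O5 forms. Which double bonds are lost? C7-C4 drops to a single bond, and C9-O5 drops to a single bond. What does C7 become? As drawn, it is a stereocentre in the product. By reaction energy is meant the difference between the separate, relaxed molecules of the two sides; all energies are electronic energies in the gas phase; both levels are run on one set of geometries, from B3LYP-D3(BJ)/def2-SVP. This step's reaction energy reads -45.5 kcal/mol at M06-2X/def2-TZVP and -46.7 kcal/mol at ωB97M-V/def2-TZVP; that is a shift of -1.2 kcal/mol. For this class (134 counted steps), the median shift is -1.9 kcal/mol, with eight of ten between -2.5 kcal/mol and -1.3 kcal/mol; this step is among those counted and lies over that span. With a further step of this class in hand, the estimate of the reaction energy at ωB97M-V/def2-TZVP is the value at M06-2X/def2-TZVP less 1.9 kcal/mol, usually to within 0.6 kcal/mol, that span's farthest reach from its median; such a margin covers the move from one level to the other and says nothing of the error left at the second. Worked on this step, -45.5 kcal/mol less 1.9 kcal/mol makes -47.4 kcal/mol; at ωB97M-V/def2-TZVP the calculation gives -46.7 kcal/mol, a gap of 0.7 kcal/mol, outside the margin.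

How often such an estimate holds was counted on some computed cases of the class; for further cases it may hold less often.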